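Student: Can you walk me through what happens in `CC(=O)c1ccc([C:8]2([C:1](=[O:3])[N-:7][Cl:4])CCC2)cc1>>CC(=O)c1ccc([C:8]2([N:7]=[C:1]=[O:3])CCC2)cc1.[Cl-:4]`?

Tutor: Start with the bonds. C8-N7 forms, C8-C1 breaks and N7-Cl4 breaks. C1-N7 rises to a double bond, as the drawn product shows. The step drawn here, read from left to right, is a Hofmann rearrangement of an N-haloamide anion to an isocyanate and a halide ion.

Now look at what sits where. The reactant carries a four-membered carbon ring. C8 is the ring atom that bears both C1 and a benzene ring, and that benzene ring has an acetyl group para to C8. C1 is a carbonyl carbon, double-bonded to O3 and single-bonded to N7. N7 holds the formal negative charge and also bears Cl4.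

Two questions are open, then. Does N7-Cl4 break on its own and leave something behind for C8 to attack later, or does C8 move over to N7 in the same event? And how far has each bond come when the system crosses the saddle point?

On the first question, the path runs in one stage.

How long are the three bonds at the transition state? The calculation finds 2.20 Å for C8-N7 and 1.79 Å for C8-C1 and 2.38 Å for N7-Cl4 at the transition state. For comparison, the path opens with C8-C1 measuring 1.56 Å at the reactant end of the path and N7-Cl4 measuring 1.81 Å, and it closes with C8-N7 measuring 1.45 Å at the product end of the path.

Which motion carries the system across? The saddle point has a single imaginary frequency of 428i cm-1. Of the stretching of the three forming and breaking bonds in the imaginary mode, N7-Cl4 makes up 48%, and of the stretching of the three forming and breaking bonds in the imaginary mode, C8-C1 makes up 37%.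

Now for how far each bond has come. The bond orders are of Wiberg's kind, in the IAO basis and the charges are IAO charges, at B3LYP-D3(BJ)/ma-def2-SVP (with p functions on hydrogen). N7-Cl4 has covered 61% of the way to its product bond order at the transition state, and C8-C1 has covered 41% of the way to its product bond order. C8-N7 has covered 21% of the way to its product bond order. The bond order of C8-C1 at the transition state, 0.52, is larger than that of N7-Cl4, 0.35. As for the sequence, along the path N7-Cl4 changes before C8-N7, and along the path C8-N7 lags behind C8-C1. The three forming and breaking bonds have made 41% of their change in bond order on average at the transition state, and the transition state is central.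

What about the two bonds at C1 that stay? They stand at a bond order of 1.76 for C1-N7 at the transition state and a bond order of 1.59 for C1-O3.

Where does the negative charge sit as N7-Cl4 breaks? The path begins with Cl4 with a charge of -0.14 e at the reactant end of the path and N7 with a charge of -0.53 e. Next comes Cl4 with a charge of -0.67 e at the transition state and N7 with a charge of -0.35 e.

That leaves the energy. How high is the climb, and where does the step end? The level is ωB97M-V/def2-TZVP//B3LYP-D3(BJ)/ma-def2-SVP (with p functions on hydrogen) in a conductor-like polarizable continuum model of water, the energies are given in free energy (low modes after Grimme, 1 atm) and a barrier is counted from the reactant at its lowest located minimum, unless something else is named; the geometries were optimised in that medium too. The calculation gives a 19.6 kcal/mol barrier at ωB97M-V/def2-TZVP//B3LYP-D3(BJ)/ma-def2-SVP (with p functions on hydrogen) in a conductor-like polarizable continuum model of water, in free energy (low modes after Grimme, 1 atm), above the reactant at its lowest located minimum. The step closes with a reaction energy of -44.5 kcal/mol at ωB97M-V/def2-TZVP//B3LYP-D3(BJ)/ma-def2-SVP (with p functions on hydrogen) in a conductor-like polarizable continuum model of water, in free energy (low modes after Grimme, 1 atm), between the separate, relaxed molecules of the two sides.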